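The bonds to account for in `COC(=O)c1ccc(-[c:4]2[n:2][s:8][c:6](=O)[o:1]2)cc1>>COC(=O)c1ccc([C:4]#[N+:2][S-:8])cc1.O=[C:6]=[O:1]` are C4-O1 and S8-C6, both of which break, while no bond has to be made between atoms that stand apart in the reactant. The step drawn here, read from left to right, is a loss of carbon dioxide from a 1,3,4-oxathiazol-2-one to a nitrile sulfide. The reactant is a methyl ester of benzoic acid whose benzene ring carries a five-membered heterocycle at the para position. That heterocycle holds one oxygen, one nitrogen, one sulfur and two carbons. Going round it, O1 is bonded to C4, C4 to N2, N2 to S8, S8 to C6, and C6 back to O1. C6 also bears a carbonyl oxygen outside the ring, an atom without a label. C4 bears the benzene ring, which places an aryl group directly on a reacting atom. The ester group stands on the para carbon of that benzene ring, three ring bonds from the carbon attached to C4, and it appears unchanged on the product side. N2, S8 and O1 carry no substituent, and none of the five ring atoms bears a hydrogen. The two breaking bonds share no atom, yet they are linked: O1 belongs to C4-O1, C6 belongs to S8-C6, and O1 and C6 are bonded to each other. Once C4-O1 and S8-C6 are gone, the ring is open and its atoms part into two molecules. One holds C6, O1 and the carbonyl oxygen. This is carbon dioxide, and in it C6-O1 rises to a double bond. The other holds C4, N2 and S8 as a chain, with the aryl group on C4. C4-N2 is drawn there as a triple bond, with a formal positive charge on N2 and a formal negative charge on S8. Nitrogen and sulfur stay bonded to each other on both sides of the arrow. The reactant is drawn with no formal charges, and the two charges of the nitrile sulfide cancel, so both sides of the arrow are neutral.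

Energies are electronic, at B3LYP-D3(BJ)/def2-SVP in the gas phase, counted from the minimum at the reactant end of the path; how far a bond has come means the share made of its change in Wiberg bond order between the path's two ends. The step has a barrier of 34.1 kcal/mol and a reaction energy of +8.4 kcal/mol. At the saddle point C4-O1 measures 2.04 Å (bond order 0.28) and S8-C6 measures 2.21 Å (bond order 0.51). At the saddle point the two breaking bonds have come 62% of their way on the mean; its class, 44 steps computed alike, has a median of 62%, with eight of ten from 61% to 63%: this step lies at that median. Halved at the median of their reaction energies, +8.6 kcal/mol, these steps show a median of 62% at the saddle points of the less uphill half and of 62% in the other half: within a point of each other: in this class the two halves do not part; this step is of the less uphill half. Beside two other classes computed alike, from the most downhill on, each with its median reaction energy and the median of how far the bonds have come at its saddle points: a 1,3-dipolar cycloaddition of an azomethine imine to an alkyne, 57 steps: -58.7 kcal/mol, 24%; a Wolff rearrangement, 90 steps: -23.2 kcal/mol, 40%; this step's class, 44 steps: +8.6 kcal/mol, 62%. In 100 of every 100 steps of this step's class the bond that stands in C4-O1's place is further along at the saddle point than the one in S8-C6's, in 0 the other way round; in 0 the two are level or no call can be made; in this step C4-O1 is the further along. Eight of ten or more of the steps of this step's class keep within one point of its median; allow for as much on a next step of the class. With the geometries unchanged, a better level, ωB97M-V/def2-TZVP, gives this step a barrier of 42.1 kcal/mol and a reaction energy of +17.6 kcal/mol. At ωB97M-V/def2-TZVP the median reaction energy for this step's class would be about +18 kcal/mol in place of +8.6 kcal/mol. At ωB97M-V/def2-TZVP the median reaction energy for the Wolff rearrangement would be about -33 kcal/mol in place of -23.2 kcal/mol.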